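`C[CH:8](C)[S:2][S@:4](C(F)(F)F)=[O:9]`

Start with the left-hand structure. C8 carries two methyl groups, the hydrogen H8 and the sulfur S2. S2 is bonded to S4, and S4 carries a trifluoromethyl group and the oxygen O9.

The reaction as drawn is `C[CH:8](C)[S:2][S@:4](C(F)(F)F)=[O:9]>>C[C:8](C)=[S:2].FC(F)(F)[S:4][OH:9]`. Reading across, the H8-O9 bond forms, H8-C8 breaks and S2-S4 breaks. C8-S2 rises to a double bond, and S4-O9 drops to a single bond. At the transition state, H8, C8, S2, S4 and O9 form a ring of five atoms. The step drawn here, read from left to right, is a syn elimination of a thiosulfinate over five centres, giving a thiocarbonyl compound and a sulfenic acid.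

How hard should this be? The forecaster reasoned that the barrier should resemble that of a sulfoxide elimination. The forecaster assumed that the weak sulfur-sulfur bond would lower it. The forecaster reasoned that the trifluoromethyl group on S4 would make O9 a weaker base toward H8, which would raise the barrier again. On the energy of the whole step, the forecaster reasoned that a strong carbon-hydrogen bond and a weak sulfur-sulfur bond would be traded for a weak carbon-sulfur pi bond and a not very strong oxygen-hydrogen bond. It expected the step to be uphill in electronic energy because the thioketone pi bond would be poor.

What follows uses the setting, unless another is named: electronic energy, ωB97M-V/def2-TZVP//B3LYP-D3(BJ)/def2-SVP, the gas phase, with a barrier measured from the reactant at its lowest located minimum. The calculation finds a barrier that comes to 28.9 kcal/mol above the reactant at its lowest located minimum, in electronic energy at ωB97M-V/def2-TZVP//B3LYP-D3(BJ)/def2-SVP in the gas phase. As for the climb, the blind forecast of 30.0 kcal/mol for the barrier in electronic energy above the reactant at its lowest located minimum at ωB97M-V/def2-TZVP//B3LYP-D3(BJ)/def2-SVP in the gas phase came out 1.1 kcal/mol too high, which counts as a hit.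

A chemist planning a reaction will want to know which number to quote. The first correction brings a barrier that comes to 25.2 kcal/mol above the reactant at its lowest located minimum, in electronic energy with zero-point energy at ωB97M-V/def2-TZVP//B3LYP-D3(BJ)/def2-SVP in the gas phase. The enthalpy of activation is the heat needed at constant pressure to take a mole of reactant up to the saddle point. That quantity appears as a barrier that comes to 25.0 kcal/mol above the reactant at its lowest located minimum, in enthalpy at ωB97M-V/def2-TZVP//B3LYP-D3(BJ)/def2-SVP in the gas phase. Next comes a barrier that comes to 25.8 kcal/mol above the reactant at its lowest located minimum, in free energy (harmonic, 1 atm) at ωB97M-V/def2-TZVP//B3LYP-D3(BJ)/def2-SVP in the gas phase. The low modes get their own treatment in a barrier that comes to 25.5 kcal/mol above the reactant at its lowest located minimum, in free energy (low modes after Grimme, 1 atm) at ωB97M-V/def2-TZVP//B3LYP-D3(BJ)/def2-SVP in the gas phase. For the standard state, the harmonic count has a barrier that comes to 25.8 kcal/mol above the reactant at its lowest located minimum, in free energy (harmonic, 1 M) at ωB97M-V/def2-TZVP//B3LYP-D3(BJ)/def2-SVP in the gas phase, and the low-mode count has a barrier that comes to 25.5 kcal/mol above the reactant at its lowest located minimum, in free energy (low modes after Grimme, 1 M) at ωB97M-V/def2-TZVP//B3LYP-D3(BJ)/def2-SVP in the gas phase.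

Counted as a shift, the barrier, counted from the reactant at its lowest located minimum, falls by 3.7 kcal/mol when electronic energy with zero-point energy takes the place of electronic energy at B3LYP-D3(BJ)/def2-SVP in the gas phase. Likewise, the barrier, counted from the reactant at its lowest located minimum, falls by 3.9 kcal/mol when enthalpy takes the place of electronic energy at B3LYP-D3(BJ)/def2-SVP in the gas phase. The barrier, counted from the reactant at its lowest located minimum, falls by 3.1 kcal/mol when free energy (harmonic, 1 atm) takes the place of electronic energy at B3LYP-D3(BJ)/def2-SVP in the gas phase. The barrier, counted from the reactant at its lowest located minimum, falls by 3.4 kcal/mol when free energy (low modes after Grimme, 1 atm) takes the place of electronic energy at B3LYP-D3(BJ)/def2-SVP in the gas phase.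

Now keep the structures and change the method. One set of structures, the saddle point and the minima on both sides as optimised at B3LYP-D3(BJ)/def2-SVP, gives a barrier in electronic energy above the reactant at its lowest located minimum in the gas phase of 16.4 kcal/mol at B3LYP-D3(BJ)/def2-SVP, 25.1 kcal/mol at B3LYP-D3(BJ)/def2-TZVP, 21.1 kcal/mol at M06-2X/6-311+G(d,p) and 28.9 kcal/mol at ωB97M-V/def2-TZVP. With B3LYP-D3(BJ)/def2-SVP as the reference, B3LYP-D3(BJ)/def2-TZVP//B3LYP-D3(BJ)/def2-SVP gives a barrier, counted from the reactant at its lowest located minimum, that is 8.7 kcal/mol higher, in electronic energy in the gas phase. In the same way, with B3LYP-D3(BJ)/def2-SVP as the reference, M06-2X/6-311+G(d,p)//B3LYP-D3(BJ)/def2-SVP gives a barrier, counted from the reactant at its lowest located minimum, that is 4.7 kcal/mol higher, in electronic energy in the gas phase.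

That leaves where the step ends up. The step has a reaction energy that comes to 1.9 kcal/mol between the minima at the two ends of the path, in electronic energy at ωB97M-V/def2-TZVP//B3LYP-D3(BJ)/def2-SVP in the gas phase. The cheapest method has a reaction energy that comes to -7.2 kcal/mol between the minima at the two ends of the path, in electronic energy at B3LYP-D3(BJ)/def2-SVP in the gas phase. The products, once apart, give a reaction energy that comes to 11.3 kcal/mol between the separate, relaxed molecules of the two sides, in electronic energy at ωB97M-V/def2-TZVP//B3LYP-D3(BJ)/def2-SVP in the gas phase. The blind forecast of 12.0 kcal/mol for the reaction energy in electronic energy between the separate, relaxed molecules of the two sides at ωB97M-V/def2-TZVP//B3LYP-D3(BJ)/def2-SVP in the gas phase came out 0.7 kcal/mol too high, which counts as a hit.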